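`[CH:6]#[N+:5][CH2-:4].Clc1ccc(C[C:1]#[CH:3])cc1`

Let me look at the two partners before anything else. C1 is the inner alkyne carbon, and it carries a methylene group with a chlorophenyl ring on it. C3 is the alkyne end and carries one hydrogen. In the other molecule, C4 is a methylene end with the formal minus charge, N5 beside it has the formal plus charge, and C6 at the far end bears one hydrogen.

I write the step out: `[CH:6]#[N+:5][CH2-:4].Clc1ccc(C[C:1]#[CH:3])cc1>>Clc1ccc(C[C:1]2=[CH:3][CH2:4][N:5]=[CH:6]2)cc1`. Two bonds form, C6-C1 and C4-C3. C1-C3 and N5-C6 are each drawn triple on the left and double on the right. The product has a five-membered ring. The step drawn here, read from left to right, is a 1,3-dipolar cycloaddition of a nitrile ylide to an alkyne.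

The saddle point and the minima on both sides were optimised at B3LYP-D3(BJ)/def2-SVP, and every other level is a single point on those geometries. How high is the barrier at each level? What reaction energy does each level give? How far does each barrier stand from the value at the level of the geometries?

One convention before any energy: what follows is electronic energy at B3LYP-D3(BJ)/def2-SVP in the gas phase, with each barrier counted from the separated molecules, wherever nothing else is named. I start from the level of the geometries, with a 5.7 kcal/mol barrier at B3LYP-D3(BJ)/def2-SVP in the gas phase, in electronic energy, above the separated molecules. Next comes an 11.9 kcal/mol barrier at B3LYP/def2-SVP//B3LYP-D3(BJ)/def2-SVP in the gas phase, in electronic energy, above the separated molecules. Then I have a 4.5 kcal/mol barrier at PBE0-D3(BJ)/def2-SVP//B3LYP-D3(BJ)/def2-SVP in the gas phase, in electronic energy, above the separated molecules. The next level on my list carries a 6.0 kcal/mol barrier at M06-2X/6-31G(d)//B3LYP-D3(BJ)/def2-SVP in the gas phase, in electronic energy, above the separated molecules. Of the two remaining levels, one gives an 8.3 kcal/mol barrier at ωB97X-D/6-311+G(d,p)//B3LYP-D3(BJ)/def2-SVP in the gas phase, in electronic energy, above the separated molecules. The other gives a 7.9 kcal/mol barrier at ωB97M-V/def2-TZVP//B3LYP-D3(BJ)/def2-SVP in the gas phase, in electronic energy, above the separated molecules.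

Now the whole step, from the two molecules to the ring. I begin again at the level of the geometries and write down a reaction energy of -92.9 kcal/mol at B3LYP-D3(BJ)/def2-SVP in the gas phase, in electronic energy, between the separate, relaxed molecules of the two sides. Next I note a reaction energy of -87.0 kcal/mol at B3LYP/def2-SVP//B3LYP-D3(BJ)/def2-SVP in the gas phase, in electronic energy, between the separate, relaxed molecules of the two sides. Then stands a reaction energy of -103.7 kcal/mol at PBE0-D3(BJ)/def2-SVP//B3LYP-D3(BJ)/def2-SVP in the gas phase, in electronic energy, between the separate, relaxed molecules of the two sides. The list goes on with a reaction energy of -99.2 kcal/mol at M06-2X/6-31G(d)//B3LYP-D3(BJ)/def2-SVP in the gas phase, in electronic energy, between the separate, relaxed molecules of the two sides. I add a reaction energy of -97.2 kcal/mol at ωB97X-D/6-311+G(d,p)//B3LYP-D3(BJ)/def2-SVP in the gas phase, in electronic energy, between the separate, relaxed molecules of the two sides. The final entry is a reaction energy of -95.7 kcal/mol at ωB97M-V/def2-TZVP//B3LYP-D3(BJ)/def2-SVP in the gas phase, in electronic energy, between the separate, relaxed molecules of the two sides.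

Back to the barrier, level by level, in the same order. What does the dispersion term do to it? At B3LYP-D3(BJ)/def2-SVP, in electronic energy, the D3(BJ) dispersion term lowers the barrier, counted from the separated molecules, by 6.2 kcal/mol. I go on to the next level: from B3LYP-D3(BJ)/def2-SVP to PBE0-D3(BJ)/def2-SVP//B3LYP-D3(BJ)/def2-SVP the barrier, counted from the separated molecules, falls by 1.2 kcal/mol; both barriers are in electronic energy in the gas phase. Then the one after it: from B3LYP-D3(BJ)/def2-SVP to M06-2X/6-31G(d)//B3LYP-D3(BJ)/def2-SVP the barrier, counted from the separated molecules, moves by 0.3 kcal/mol: the two values count as about the same; both barriers are in electronic energy in the gas phase. Two levels remain. For the first of them, from B3LYP-D3(BJ)/def2-SVP to ωB97X-D/6-311+G(d,p)//B3LYP-D3(BJ)/def2-SVP the barrier, counted from the separated molecules, rises by 2.6 kcal/mol; both barriers are in electronic energy in the gas phase. For the second, from B3LYP-D3(BJ)/def2-SVP to ωB97M-V/def2-TZVP//B3LYP-D3(BJ)/def2-SVP the barrier, counted from the separated molecules, rises by 2.2 kcal/mol; both barriers are in electronic energy in the gas phase.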